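Study note on one step, as drawn: `[F:6][C:8][F:5].FC(F)(F)[C:3]#[C:4]Oc1ccccc1>>FC(F)(F)[C:3]1=[C:4](Oc2ccccc2)[C@@:8]1([F:6])[F:5]`.

On seeing the structures the forecaster thought that the two fluorines on C8 would make the carbene a sluggish electrophilic reagent. As drawn, from left to right, this step is an addition of a singlet carbene to an alkyne (a cyclopropene forms). Partner A is `[F:6][C:8][F:5]`, which bears F5, F6 and C8, and partner B is `FC(F)(F)[C:3]#[C:4]Oc1ccccc1`, which bears C3 and C4. Two bonds form, C8-C3 and C8-C4. The drawn product has a three-membered ring. C3 carries the trifluoromethyl group, and C4 carries the oxygen of the phenoxy group.

The forecaster reasoned that the oxygen on C4 would donate into the triple bond and place negative character on C3. It reasoned that the trifluoromethyl group could withdraw inductively but could not delocalize that charge. An electrophilic carbene should then lean toward C3. The forecaster concluded that C8-C3 would be the shorter forming bond and that C8-C4 would be the longer one.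

For the height of the climb, the forecaster judged that the trifluoromethyl group would add some repulsion toward the incoming carbene. It reasoned that this group would also dampen the donation from oxygen. A barrier should remain despite the large energy release of ring formation. The product should lie so far downhill that the transition state would come early. Both forming bonds should still be long at that point.

Now to the calculation, beginning with the geometry. The transition state has a single imaginary frequency of 362i cm-1. Take the contact to C3, where the optimised structure has C8-C3 at 2.62 Å at the transition state. The forecast of 2.25 Å for C8-C3 is 0.37 Å shorter than the calculated value. The contact to C4 comes next, with C8-C4 at 2.04 Å in the same structure. The forecast of 2.65 Å for C8-C4 is 0.61 Å longer than the calculated value. The forecast that C8-C3 would be the shorter forming bond does not hold: C8-C4 is the shorter one. For the motion across the saddle point, C8-C3 makes up 17% of the stretching of the two forming bonds in the imaginary mode, and C8-C4 makes up 83% of the stretching of the two forming bonds in the imaginary mode. Both contacts end up as ring bonds, with C8-C3 at 1.46 Å at the product end of the path and C8-C4 at 1.46 Å.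

Convention for what comes next: charges are IAO charges and bond orders are Wiberg bond orders in the IAO basis, at B3LYP-D3(BJ)/def2-SVP. The optimised structure carries a bond order of 0.26 for C8-C3 at the transition state, a bond order of 0.34 for C8-C4 and a bond order of 2.33 for C3-C4. Measured along the path, on average the two forming bonds stand at 29% of their change in bond order. Where does that leave the saddle point?

The blind forecast that the transition state would be early holds: the transition state is early.

Next I want the frontier orbitals of the separated molecules on paper. Partner B has the HOMO of partner B at -7.0 eV at B3LYP-D3(BJ)/def2-SVP and the LUMO of partner B at -1.0 eV at B3LYP-D3(BJ)/def2-SVP. Partner A has the HOMO of partner A at -8.2 eV at B3LYP-D3(BJ)/def2-SVP and the LUMO of partner A at -2.4 eV at B3LYP-D3(BJ)/def2-SVP. Written as gaps between the two molecules, the gap from the HOMO of partner B to the LUMO of partner A at B3LYP-D3(BJ)/def2-SVP, 4.6 eV, is smaller than the gap from the HOMO of partner A to the LUMO of partner B at B3LYP-D3(BJ)/def2-SVP, 7.3 eV.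

Now the energy side, where what follows is electronic energy at ωB97M-V/def2-TZVP on geometries from B3LYP-D3(BJ)/def2-SVP in the gas phase wherever nothing else is named, with each barrier counted from the separated molecules. The price of reshaping each molecule is worth noting here. The electronic distortion energy of partner B at B3LYP-D3(BJ)/def2-SVP in the gas phase, 7.7 kcal/mol, is larger than that of partner A, 0.2 kcal/mol. Against that stands an electronic interaction energy of -5.4 kcal/mol between the two distorted partners at the transition state at B3LYP-D3(BJ)/def2-SVP in the gas phase. The whole step comes with a reaction energy in electronic energy between the separate, relaxed molecules of the two sides at ωB97M-V/def2-TZVP//B3LYP-D3(BJ)/def2-SVP in the gas phase that comes to -56.5 kcal/mol.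

How high is the climb to the saddle point? The barrier in electronic energy above the separated molecules in the gas phase, always with the saddle point and the minima on both sides as optimised at B3LYP-D3(BJ)/def2-SVP, comes to 2.4 kcal/mol at B3LYP-D3(BJ)/def2-SVP, 7.2 kcal/mol at M06-2X/6-311+G(d,p), 8.6 kcal/mol at ωB97X-D/6-311+G(d,p), 6.9 kcal/mol at ωB97X-D/def2-SVP and 9.2 kcal/mol at ωB97M-V/def2-TZVP. The blind forecast of 8.0 kcal/mol for the barrier in electronic energy above the separated molecules at ωB97M-V/def2-TZVP//B3LYP-D3(BJ)/def2-SVP in the gas phase lies 1.2 kcal/mol under the calculated value and counts as a hit.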